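Question: for the addition of `CC[C:4](C)=[N+:5]=[N-:9]` to `[CH:6]#[C:8]CO`, how does the computed barrier differ among three levels of theory when the geometries stay those of one level?

At the saddle point the reacting atoms C4, N5, N9, C8 and C6 form a ring of five atoms, and every bond that changes lies in it. The labelled reaction is `CC[C:4](C)=[N+:5]=[N-:9].OC[C:8]#[CH:6]>>CC[C@:4]1(C)[N:5]=[N:9][C:8](CO)=[CH:6]1`. In the diazo compound `CC[C:4](C)=[N+:5]=[N-:9]`, C4 carries an ethyl and a methyl group and is double-bonded to N5, which bears the formal positive charge; the terminal N9 bears the negative one. In the alkyne `OC[C:8]#[CH:6]`, C8 carries the hydroxymethyl group and C6 is the end with the hydrogen. Two bonds form: C4-C6 is a new bond between the diazo carbon and the unsubstituted alkyne carbon, and N9-C8 is a new bond between the terminal nitrogen and the substituted alkyne carbon. In the same step C4-N5 drops to a single bond, and the triple bond C6-C8 becomes the double bond of the product `CC[C@:4]1(C)[N:5]=[N:9][C:8](CO)=[CH:6]1`. No bond of the two molecules breaks.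

The saddle point and the minima on both sides were optimised at B3LYP-D3(BJ)/def2-SVP in the gas phase. The two other levels enter as single points on those geometries. Two things are open. What does the change of level do to the barrier, and by how much? And how high does the barrier stand at each level?

An energy needs its convention: the level is B3LYP-D3(BJ)/def2-SVP in the gas phase and the energies are given in electronic energy, unless something else is named; a barrier is counted from the separated molecules.

The shifts come before the barriers, and the basis sets are taken one after another. For the single points with the other double-zeta basis, in electronic energy in the gas phase, the change from B3LYP-D3(BJ)/def2-SVP to B3LYP-D3(BJ)/6-31G(d)//B3LYP-D3(BJ)/def2-SVP lowers the barrier, counted from the separated molecules, by 1.2 kcal/mol. For the triple-zeta single points, in electronic energy in the gas phase, the change from B3LYP-D3(BJ)/def2-SVP to B3LYP-D3(BJ)/def2-TZVP//B3LYP-D3(BJ)/def2-SVP raises the barrier, counted from the separated molecules, by 3.0 kcal/mol.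

Now the barriers themselves, in the same order of levels. For this cycloaddition, the barrier in electronic energy above the separated molecules in the gas phase, always with the saddle point and the minima on both sides as optimised at B3LYP-D3(BJ)/def2-SVP, comes to 5.0 kcal/mol at B3LYP-D3(BJ)/def2-SVP, 3.9 kcal/mol at B3LYP-D3(BJ)/6-31G(d) and 8.0 kcal/mol at B3LYP-D3(BJ)/def2-TZVP.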